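`C[C:3](=[O:2])[C@@H:9](c1ccncc1)[SiH:6](C)C>>C/[C:3]([O:2][SiH:6](C)C)=[CH:9]/c1ccncc1`

`CCC[C@H:9]([C:3](C)=[O:2])[SiH:6](C)C>>CCC/[CH:9]=[C:3](/C)[O:2][SiH:6](C)C`

Read from left to right, both reactions drawn here are of one class: each is a 1,3-shift of a silyl group from carbon to oxygen.

The single change between the two structures is the group on C9: a pyridine ring in the 4-pyridyl member and a straight propyl chain in the propyl member. The rest of the two drawings is identical. Each reactant is a methyl ketone, with O2 doubly bonded to C3 and with C3 bonded to a methyl group and to C9. Besides the varied group, C9 carries one hydrogen and a dimethylsilyl group, attached through Si6, which also bears a hydrogen of its own. In the 4-pyridyl member, C9 is joined to the ring carbon para to the ring nitrogen; in the propyl member, it is joined to the end carbon of the chain. In both reactions the Si6-O2 bond forms and the Si6-C9 bond breaks, while C9-C3 rises to a double bond and C3-O2 drops to a single bond. The varied group thus stands directly on a reacting atom: C9 is an end of the breaking bond and of the new double bond. Each product is a silyl enol ether, in which O2 links C3 to Si6, C3 retains its methyl group, and C9 retains its hydrogen and the varied group.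

The barriers are told at B3LYP-D3(BJ)/def2-SVP, in the gas phase, all of them; no structure is optimised anew for the other kind of energy: geometries and harmonic frequencies are those of B3LYP-D3(BJ)/def2-SVP; a gap is called only where it is larger than 1.0 kcal/mol; both members' barriers are counted from the reactant at its lowest located minimum; a zero-point-corrected energy holds the electronic energy and the zero-point energy of the harmonic vibrations.

In electronic energy, the 4-pyridyl member has a barrier of 33.8 kcal/mol and the propyl member one of 37.0 kcal/mol, a gap of 3.2 kcal/mol with the 4-pyridyl member as the lower.

In the zero-point-corrected energy the calculation gives 32.8 kcal/mol for the 4-pyridyl member and 36.2 kcal/mol for the propyl member; the gap is 3.4 kcal/mol, and the lower barrier is the 4-pyridyl member's.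

From electronic energy to the zero-point-corrected energy the 4-pyridyl member's barrier moves by -1.0 kcal/mol and the propyl member's by -0.8 kcal/mol; the gap between the two, counted as the propyl member's barrier less the 4-pyridyl member's, changes from +3.2 kcal/mol to +3.4 kcal/mol, by 0.2 kcal/mol.

For the 196 pairs counted in this class, which 185 reactions make up, the same change of the kind of energy moves a barrier by 0.9 kcal/mol in the median and a pair's gap by 0.2 kcal/mol, sizes without sign; eight of ten gaps move by 0.3 kcal/mol or less; counted over the 127 pairs whose gap is called in electronic energy: the same order in the zero-point-corrected energy in 122, the other order in none, too close to call in 5; the count holds this pair too.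

Should a further pair of this class come up, the gap in electronic energy stands for the gap in the zero-point-corrected energy, give or take 0.3 kcal/mol in eight cases of ten; the barriers themselves move at least twice as far: 0.9 kcal/mol in the median against 0.2 kcal/mol; the 0.3 kcal/mol comes from the spread of the gaps' moves and holds nothing of the error of the harmonic treatment.

Worked on this pair: a move of 0.2 kcal/mol, within the 0.3 kcal/mol that eight of ten keep; the order of the two holds, with the 4-pyridyl member the lower in electronic energy as in the zero-point-corrected energy.

How often such an estimate holds was counted on some computed cases of the class; for further cases it may hold less often.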